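Question: for the rearrangement `COC(=O)[c:2]1[c:1]([O:11][CH2:5][CH:4]=[CH2:6])cc[cH:3][cH:9]1>>COC(=O)[C@:2]1([CH2:6][CH:4]=[CH2:5])[C:1](=[O:11])C=C[CH:3]=[CH:9]1`, what number is meant by the barrier, and how does it depend on the way it is quoted?

Read the structures as drawn. In `[CH2:6]=[CH:4][CH2:5][O:11][c:1]1cc[cH:3][cH:9][c:2]1C(=O)OC` the ring carbon C1 carries the allyloxy group through O11, and its neighbour C2 carries a methyl ester group. The allyl chain runs from O11 over C5 and C4 to the terminal methylene C6. O11-C5 breaks and C2-C6 forms, so the allyl unit ends up attached through its other end. C1-O11 rises to a double bond, C5-C4 rises to a double bond, and C4-C6 drops to a single bond. C2 bears no hydrogen, and in `C=CC[C@]1(C(=O)OC)C=CC=CC1=O` it is a quaternary carbon with both the ester and the allyl group. At the transition state six of the labelled atoms form a ring in a chair shape.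

The forecaster reasoned that the exchange of bonds should favour the product, as it would in the open-chain version of this shift. It reasoned that the loss of the benzene ring's stabilisation would cost a comparable amount. The forecaster thought the ester would give up only some conjugation, since it assumed the ester to be twisted already in the ether. The dienone was therefore expected to lie slightly below the ether. For the barrier, the forecaster argued that attack at an already substituted carbon and the disruption of the sextet should push it up, and that polarisation of the ring by the ester should partly compensate.

The convention comes next: barriers are counted from the reactant at its lowest located minimum; unless something else is named they are given in electronic energy, in the gas phase, at ωB97M-V/def2-TZVP//B3LYP-D3(BJ)/def2-SVP. For the saddle point the calculation gives a 39.6 kcal/mol barrier in electronic energy above the reactant at its lowest located minimum at ωB97M-V/def2-TZVP//B3LYP-D3(BJ)/def2-SVP in the gas phase. On the height of the climb, the blind forecast of 33.0 kcal/mol for the barrier in electronic energy above the reactant at its lowest located minimum at ωB97M-V/def2-TZVP//B3LYP-D3(BJ)/def2-SVP in the gas phase was 6.6 kcal/mol too low. The blind forecast of -3.0 kcal/mol for the reaction energy in electronic energy between the separate, relaxed molecules of the two sides at ωB97M-V/def2-TZVP//B3LYP-D3(BJ)/def2-SVP in the gas phase was 13.9 kcal/mol too low.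

Now the kind of energy. Going from electronic energy to electronic energy with zero-point energy at B3LYP-D3(BJ)/def2-SVP in the gas phase lowers the barrier, counted from the reactant at its lowest located minimum, by 1.6 kcal/mol. One kind further, going from electronic energy to enthalpy at B3LYP-D3(BJ)/def2-SVP in the gas phase lowers the barrier, counted from the reactant at its lowest located minimum, by 1.9 kcal/mol. With the harmonic entropy included, going from electronic energy to free energy (harmonic, 1 atm) at B3LYP-D3(BJ)/def2-SVP in the gas phase moves the barrier, counted from the reactant at its lowest located minimum, by 0.0 kcal/mol, which counts as about the same. The treatment of low modes after Grimme places each vibration's entropy between that of a harmonic oscillator and that of a free rotor, closer to the rotor the softer the vibration, while zero-point energy and enthalpy stay harmonic. With that treatment the same saddle point has a 38.9 kcal/mol barrier in free energy (low modes after Grimme, 1 M) above the reactant at its lowest located minimum at ωB97M-V/def2-TZVP//B3LYP-D3(BJ)/def2-SVP in the gas phase.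

Then the level of theory: with the saddle point and the minima on both sides kept as optimised at B3LYP-D3(BJ)/def2-SVP, the barrier in electronic energy above the reactant at its lowest located minimum in the gas phase comes to 34.2 kcal/mol at B3LYP-D3(BJ)/def2-SVP, 37.9 kcal/mol at B3LYP/6-31G(d), 32.4 kcal/mol at B3LYP-D3(BJ)/def2-TZVP, 41.4 kcal/mol at M06-2X/6-31G(d) and 39.6 kcal/mol at ωB97M-V/def2-TZVP.

The solvent models come at the end. Going from the gas phase to the SMD (solvation model based on density) continuum model of toluene at B3LYP-D3(BJ)/def2-SVP, in electronic energy, moves the barrier, counted from the reactant at its lowest located minimum, by 0.6 kcal/mol, which counts as about the same. For the polar medium, going from the gas phase to the SMD (solvation model based on density) continuum model of acetonitrile at B3LYP-D3(BJ)/def2-SVP, in electronic energy, lowers the barrier, counted from the reactant at its lowest located minimum, by 1.2 kcal/mol.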